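`Fc1cc(F)cc(/[C:4]([CH:7]=[CH2:6])=[CH:8]/[CH:2]=[CH:11]\[CH3:9])c1>>Fc1cc(F)cc([C:4](=[CH:7]/[CH3:6])/[CH:8]=[CH:2]\[CH:11]=[CH2:9])c1`

`CCOC(=O)/[C:4]([CH:7]=[CH2:6])=[CH:8]/[CH:2]=[CH:11]\[CH3:9]>>CCOC(=O)[C:4](=[CH:7]/[CH3:6])/[CH:8]=[CH:2]\[CH:11]=[CH2:9]`

The pair shown is made of two reactions of a single class: each time, from left to right as drawn, a [1,7]-sigmatropic hydrogen shift.

Both reactions are built on one chain of seven carbon atoms, running C6, C7, C4, C8, C2, C11, C9, and both concern one hydrogen atom, H9. On the left-hand side of the 3,5-difluorophenyl member and of the ethoxycarbonyl member, C6 is a methylene end and C9 is a methyl end that holds H9. On the right-hand side of each, C6 is the methyl end, now holding the former H9, and C9 is the methylene end. The chain has three double bonds on either side, at different positions. H9-C6 forms and H9-C9 breaks. C9-C11, C2-C8 and C4-C7 each rise to a double bond, and C11-C2, C8-C4 and C7-C6 each drop to a single bond. The one group changed is the substituent on C4. In the 3,5-difluorophenyl member it is a difluorinated benzene ring, joined through a ring carbon; in the ethoxycarbonyl member it is an ethyl ester group, joined through its carbonyl carbon. On both sides of both reactions the group stands on C4, an atom in the bonds C4-C7 and C8-C4. One atom, C7, separates C4 from C6, and three atoms, C8, C2 and C11, separate it from C9.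

Both reaction energies are defined alike: the difference between the reactant and the product, each at its lowest located minimum, with the left-hand side subtracted; which member has the lower, that is the more negative, reaction energy is said only for differences above 1.0 kcal/mol; neither the kind of energy nor the medium changes: each number is an electronic reaction energy in the gas phase; the four numbers rest on the structures optimised at B3LYP-D3(BJ)/def2-SVP.

The 3,5-difluorophenyl member's reaction energy at B3LYP-D3(BJ)/def2-SVP amounts to 1.4 kcal/mol, the ethoxycarbonyl member's to 0.6 kcal/mol; neither is named as the lower, since 0.8 kcal/mol is too close to call.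

Taken at ωB97M-V/def2-TZVP, the reaction energy is 0.7 kcal/mol in the 3,5-difluorophenyl member's case and -2.1 kcal/mol in the ethoxycarbonyl member's: a difference of 2.8 kcal/mol, and the ethoxycarbonyl member lies lower.

On paper, the ethoxycarbonyl member's reaction forwards and the 3,5-difluorophenyl member's backwards add up to an exchange, whose energy is the ethoxycarbonyl member's reaction energy less the 3,5-difluorophenyl member's.

As the level changes, the 3,5-difluorophenyl member's reaction energy shifts by -0.7 kcal/mol, the ethoxycarbonyl member's by -2.7 kcal/mol; the difference was -0.8 kcal/mol and becomes -2.8 kcal/mol: a change of 2.0 kcal/mol.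

For this class the count runs over 164 pairs, which draw on 66 reactions: the median sizes are 0.7 kcal/mol for the shift of a reaction energy and 1.2 kcal/mol for the change of a difference; in eight pairs out of ten the change stays at 2.3 kcal/mol or less; a lower member can be named at B3LYP-D3(BJ)/def2-SVP in 96 pairs: at ωB97M-V/def2-TZVP the same member is lower in 80, the other in none, and the call is too close in 16; this pair is one of the pairs counted for the class.

If a further pair from the class is to be judged, take the difference as it stands at B3LYP-D3(BJ)/def2-SVP and use that value at ωB97M-V/def2-TZVP: eight pairs out of ten stay within 2.3 kcal/mol; in 80 of the 96 ranked pairs the lower member stays the same; for a single reaction energy the median shift, 0.7 kcal/mol, is not above the 1.2 kcal/mol by which a difference changes; the accuracy of either level is not what these counts test.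

Carried over unchanged, this pair's difference would be off by 2.0 kcal/mol, within the 2.3 kcal/mol allowed; the call is too close at B3LYP-D3(BJ)/def2-SVP; at ωB97M-V/def2-TZVP the lower reaction energy belongs to the ethoxycarbonyl member.

How often such an estimate holds was counted on some computed cases of the class; for further cases it may hold less often.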